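Which groups sit on or next to the reacting atoms in `C[C:8](=[O:4])[C:6](C(F)F)=[C:2]=[O:1].FC(F)(F)[CH:7]=[O:10]>>C[C:8]1=[C:6](C(F)F)[C:2](=[O:1])[O:10][C@H:7](C(F)(F)F)[O:4]1`? On the left stands `C[C:8](=[O:4])[C:6](=[C:2]=[O:1])C(F)F`, in which C2 carries O1 and is doubly bonded to C6. C6 bears a difluoromethyl group and an acetyl group, whose carbonyl carbon C8 carries a methyl group and O4. Beside it stands `[O:10]=[CH:7]C(F)(F)F`, trifluoroacetaldehyde, whose carbonyl carbon C7 bears a hydrogen and a trifluoromethyl group and is doubly bonded to O10.

The step drawn here, read from left to right, is a [4+2] cycloaddition of an alpha-oxoketene with a carbonyl compound to a 1,3-dioxin-4-one.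

Which bonds are new on the product side? Two bonds form: O4-C7 joins the acetyl oxygen to the aldehyde carbon, and C2-O10 joins the aldehyde oxygen to the ketene carbon.

Which bonds are gone? No pair of atoms bonded on the left comes apart on the right. C8-O4 drops to a single bond, C6-C2 drops to a single bond, and C7-O10 drops to a single bond. C8-C6 rises to a double bond.

What does the product look like? `C[C:8]1=[C:6](C(F)F)[C:2](=[O:1])[O:10][C@H:7](C(F)(F)F)[O:4]1` is a six-membered ring with two oxygen atoms in it. C7 stands between O4 and O10 and is a stereocentre, drawn in one configuration. C2 is the carbonyl carbon of a cyclic ester, bonded to O10 and C6.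

By reaction energy is meant the difference between the separate, relaxed molecules of the two sides; the two levels differ in how the energy is computed, not in the structures: the geometries are those of B3LYP-D3(BJ)/def2-SVP; the comparison is of electronic energies in the gas phase.

From M06-2X/def2-TZVP to ωB97M-V/def2-TZVP this step's reaction energy goes from -36.8 kcal/mol to -34.8 kcal/mol, a shift of +2.0 kcal/mol.

In this class, with 473 steps counted, the median shift is +1.9 kcal/mol and eight of ten fall between +1.2 kcal/mol and +2.5 kcal/mol; this step is among those counted and lies inside that span.

On a further step of the class, the reaction energy at ωB97M-V/def2-TZVP is estimated as the one at M06-2X/def2-TZVP plus 1.9 kcal/mol, usually to within 0.7 kcal/mol (how far that span reaches from its median); it is the shift's spread that the margin measures: how near either level comes to the true value is another matter.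

On this step: -36.8 kcal/mol plus 1.9 kcal/mol gives -34.9 kcal/mol; the value computed at ωB97M-V/def2-TZVP is -34.8 kcal/mol, a gap of 0.1 kcal/mol, inside the margin.

How often such an estimate holds was counted on some computed cases of the class; for further cases it may hold less often.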